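The ring of reacting atoms at the saddle point of `N[CH2:5][CH:4](CO)[OH:2].[NH:3]=[CH2:7]>>OC[CH:4]=[O:2].N[CH2:5][CH2:7][NH2:3]` holds six atoms: C5, C4, O2, H2, N3 and C7. A class here gathers steps in which the same bonds change; in this step a carbon-carbon bond forms, a hydrogen-nitrogen bond forms, a carbon-carbon bond breaks, a hydrogen-oxygen bond breaks, a carbon-oxygen single bond becomes a double bond and a carbon-nitrogen double bond becomes a single bond; its fellow members are steps that start from two molecules, from a public data set, recomputed here. Membership goes by the changing bonds and by which of them share an atom, not by what else the molecules bear; the largest member has 10 non-hydrogen atoms. One reactant, `N[CH2:5][CH:4]([OH:2])CO`, is an amino diol on a three-carbon chain. Its middle carbon C4 bears one hydrogen, a hydroxymethyl group and the hydroxyl oxygen O2 with its hydrogen H2, and it is bonded to C5, a methylene carbon that carries the amino group. The other reactant, `[CH2:7]=[NH:3]`, is methanimine: a double bond joins the methylene carbon C7 to N3, which bears one hydrogen. Between the two molecules, C4-C5 breaks and C7-C5 forms. O2-H2 breaks and N3-H2 forms. C4-O2 rises to a double bond, and C7-N3 drops to a single bond. The products are glycolaldehyde, `[O:2]=[CH:4]CO`, in which C4 is an aldehyde carbon, and ethylenediamine, `N[CH2:5][CH2:7][NH2:3]`, in which the new bond joins the two methylene carbons C5 and C7, and N3 is an amino nitrogen with two hydrogens. Both barriers count from the separated molecules, at B3LYP-D3(BJ)/def2-SVP, with geometries and harmonic frequencies of that level, as ideal gases at 298.15 K and 1 atm each; in this class two molecules meet at the saddle point. A free energy of activation holds more than the electronic barrier: the changes in zero-point energy and thermal enthalpy, and the entropy change times minus the temperature. This step has an electronic barrier of 55.7 kcal/mol; in free energy it stands at 64.9 kcal/mol: a correction of +9.2 kcal/mol. At the saddle point the two partners travel and tumble as one body; the free motion that is lost shows in the entropy term, +11.3 kcal/mol by itself. Among 129 steps of this class the correction runs from +9.9 kcal/mol to +12.4 kcal/mol in four cases of five, with +11.1 kcal/mol as its median; the step told here lies under that range. With only the electronic barrier of a further step in hand: add 11.1 kcal/mol, keep 1.3 kcal/mol as margin; at least four of five counted steps lay inside. Tried on this step: 55.7 kcal/mol and 11.1 kcal/mol add up to 66.8 kcal/mol; the calculation gives 64.9 kcal/mol: 1.9 kcal/mol off, outside the margin. On the same geometries the more reliable ωB97M-V/def2-TZVP gives this step an electronic barrier of 65.7 kcal/mol.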